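`CC(C)/[CH:3]=[S+:4]/[O-:5].C/[CH:1]=[CH:2]/c1ccco1`

C3 carries an isopropyl group and is double-bonded to S4, which in turn carries O5, with the formal positive charge on sulfur and the formal negative charge on oxygen. In the other molecule, a double bond joins C1, which bears a methyl group, to C2, which bears a furan ring through the ring carbon next to the furan oxygen; the two groups stand trans as drawn. With labels on the reacting atoms, the reaction is drawn as `CC(C)/[CH:3]=[S+:4]/[O-:5].C/[CH:1]=[CH:2]/c1ccco1>>CC(C)[C@@H:3]1[S:4][O:5][C@H:1](C)[C@H:2]1c1ccco1`. The step drawn here, read from left to right, is a 1,3-dipolar cycloaddition of a sulfine (a thiocarbonyl oxide) to an alkene. Two bonds form, C3-C2 and O5-C1, while C3-S4 drops to a single bond and C2-C1 drops to a single bond. The product is a ring of five atoms, running S4, O5, C1, C2, C3.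

The forecaster judged sulfines to be moderately stabilized dipoles. It expected a barrier in the middle range for this class, somewhat above those of small unhindered dipoles. The forecaster thought that the isopropyl group on C3 and the methyl group on C1 would add to that cost. For the overall energy, the forecaster reasoned that two strong sigma bonds would replace a weak carbon-sulfur pi bond and a modest alkene pi bond. It expected the weak sulfur-oxygen single bond of the product and the lost conjugation between alkene and furan to count against this gain. The net change should then be clearly downhill, though short of dramatic.

For the energies that follow, barriers are counted from the separated molecules; unless something else is named they are given in electronic energy, in the gas phase, at ωB97M-V/def2-TZVP//B3LYP-D3(BJ)/def2-SVP. The transition state computed for this step is the endo one; the exo one lies lower in energy. Endo and exo go by the alkene's methyl group here, and not by its aryl group. The calculation gives this step a barrier of 18.8 kcal/mol in electronic energy above the separated molecules at ωB97M-V/def2-TZVP//B3LYP-D3(BJ)/def2-SVP in the gas phase. The blind forecast of 16.0 kcal/mol for the barrier in electronic energy above the separated molecules at ωB97M-V/def2-TZVP//B3LYP-D3(BJ)/def2-SVP in the gas phase came out 2.8 kcal/mol too low.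

Zero-point energy comes next, with a barrier of 20.1 kcal/mol in electronic energy with zero-point energy above the separated molecules at ωB97M-V/def2-TZVP//B3LYP-D3(BJ)/def2-SVP in the gas phase. The enthalpy of activation is the difference in heat content at constant pressure between the transition state and the reactants, with zero-point and thermal vibrational energy included. Its value here is a barrier of 19.5 kcal/mol in enthalpy above the separated molecules at ωB97M-V/def2-TZVP//B3LYP-D3(BJ)/def2-SVP in the gas phase. The step to free energy brings a barrier of 33.3 kcal/mol in free energy (harmonic, 1 atm) above the separated molecules at ωB97M-V/def2-TZVP//B3LYP-D3(BJ)/def2-SVP in the gas phase. A different treatment of the low modes gives a barrier of 34.4 kcal/mol in free energy (low modes after Grimme, 1 atm) above the separated molecules at ωB97M-V/def2-TZVP//B3LYP-D3(BJ)/def2-SVP in the gas phase. The change of standard state gives a barrier of 31.4 kcal/mol in free energy (harmonic, 1 M) above the separated molecules at ωB97M-V/def2-TZVP//B3LYP-D3(BJ)/def2-SVP in the gas phase and a barrier of 32.5 kcal/mol in free energy (low modes after Grimme, 1 M) above the separated molecules at ωB97M-V/def2-TZVP//B3LYP-D3(BJ)/def2-SVP in the gas phase.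

So far every count has started from the separated molecules. Another starting point is the complex of the two partners. From that minimum, the calculation finds a barrier of 24.2 kcal/mol in electronic energy above the complex of the two partners at ωB97M-V/def2-TZVP//B3LYP-D3(BJ)/def2-SVP in the gas phase. Counted from the same complex, the free energy comes to a barrier of 27.2 kcal/mol in free energy (harmonic, 1 atm) above the complex of the two partners at ωB97M-V/def2-TZVP//B3LYP-D3(BJ)/def2-SVP in the gas phase.

The step ends at the product `CC(C)[C@@H]1SO[C@H](C)[C@H]1c1ccco1`. The path has a -26.8 kcal/mol reaction energy in electronic energy between the minima at the two ends of the path at ωB97M-V/def2-TZVP//B3LYP-D3(BJ)/def2-SVP in the gas phase. The step also has a -35.6 kcal/mol reaction energy in electronic energy between the separate, relaxed molecules of the two sides at ωB97M-V/def2-TZVP//B3LYP-D3(BJ)/def2-SVP in the gas phase. On the overall energy, the blind forecast of -23.0 kcal/mol for the reaction energy in electronic energy between the separate, relaxed molecules of the two sides at ωB97M-V/def2-TZVP//B3LYP-D3(BJ)/def2-SVP in the gas phase came out 12.6 kcal/mol too high.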